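Look at the two molecules before you think of any energy. The diene `N#C[C:9]1=[CH:2][CH:1]=[CH:6]C1` is a five-membered ring with one methylene group, and it carries a cyano group on C9, one end of the chain C9, C2, C1, C6. The other end, C6, bears only hydrogen. The alkene `N#C[CH:8]=[CH2:5]` has its own cyano group on C8, while C5 is a plain methylene end.

Which bonds must change to reach `N#C[C@:9]12C[C@H:6]([CH:1]=[CH:2]1)[CH2:5][C@H:8]2C#N`? C9-C8 forms and C6-C5 forms. C2-C1 rises to a double bond. C9-C2, C1-C6 and C8-C5 each drop to a single bond. Notice which ends meet: the two carbons that bear cyano groups, C9 and C8, become neighbours in the product. At the saddle point the reacting atoms form a ring of six atoms, and the approach located is the exo one.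

Now you want a height for this saddle point. How high is it, and how does that height read at each of the other levels? A convention comes before any answer: the level is B3LYP-D3(BJ)/def2-SVP in the gas phase and the energies are given in electronic energy, unless something else is named; a barrier is counted from the separated molecules.

You take the levels one name at a time, starting with the geometry's own. For this step the optimised structures give a barrier in electronic energy above the separated molecules at B3LYP-D3(BJ)/def2-SVP in the gas phase that comes to 11.9 kcal/mol. Leave out the dispersion term and you find a barrier in electronic energy above the separated molecules at B3LYP/def2-SVP//B3LYP-D3(BJ)/def2-SVP in the gas phase that comes to 21.1 kcal/mol. Put the term back, exchange the basis set, and the single points yield a barrier in electronic energy above the separated molecules at B3LYP-D3(BJ)/6-31G(d)//B3LYP-D3(BJ)/def2-SVP in the gas phase that comes to 11.2 kcal/mol. The next name on your list comes with a barrier in electronic energy above the separated molecules at M06-2X/6-311+G(d,p)//B3LYP-D3(BJ)/def2-SVP in the gas phase that comes to 14.9 kcal/mol. The final level supplies a barrier in electronic energy above the separated molecules at ωB97X-D/def2-SVP//B3LYP-D3(BJ)/def2-SVP in the gas phase that comes to 15.8 kcal/mol.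

What of the energy of the whole step? At the geometry's own level you have a reaction energy in electronic energy between the separate, relaxed molecules of the two sides at B3LYP-D3(BJ)/def2-SVP in the gas phase that comes to -21.2 kcal/mol. The single points then provide a reaction energy in electronic energy between the separate, relaxed molecules of the two sides at B3LYP/def2-SVP//B3LYP-D3(BJ)/def2-SVP in the gas phase that comes to -12.6 kcal/mol, followed by a reaction energy in electronic energy between the separate, relaxed molecules of the two sides at B3LYP-D3(BJ)/6-31G(d)//B3LYP-D3(BJ)/def2-SVP in the gas phase that comes to -21.8 kcal/mol. For the remaining two levels the results are a reaction energy in electronic energy between the separate, relaxed molecules of the two sides at M06-2X/6-311+G(d,p)//B3LYP-D3(BJ)/def2-SVP in the gas phase that comes to -25.7 kcal/mol and a reaction energy in electronic energy between the separate, relaxed molecules of the two sides at ωB97X-D/def2-SVP//B3LYP-D3(BJ)/def2-SVP in the gas phase that comes to -28.9 kcal/mol.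

Now the shifts of the barrier, in the same order. What does the dispersion term do here? At B3LYP-D3(BJ)/def2-SVP, in electronic energy, the D3(BJ) dispersion term lowers the barrier, counted from the separated molecules, by 9.2 kcal/mol. And the other basis set? Set against B3LYP-D3(BJ)/def2-SVP, B3LYP-D3(BJ)/6-31G(d)//B3LYP-D3(BJ)/def2-SVP moves the barrier, counted from the separated molecules, by 0.7 kcal/mol, which counts as about the same, both in electronic energy in the gas phase. For the next level, set against B3LYP-D3(BJ)/def2-SVP, M06-2X/6-311+G(d,p)//B3LYP-D3(BJ)/def2-SVP raises the barrier, counted from the separated molecules, by 3.0 kcal/mol, both in electronic energy in the gas phase. As for the final one, set against B3LYP-D3(BJ)/def2-SVP, ωB97X-D/def2-SVP//B3LYP-D3(BJ)/def2-SVP raises the barrier, counted from the separated molecules, by 3.9 kcal/mol, both in electronic energy in the gas phase.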